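`O=[C:5]1[CH2:4][CH:7]=[C:6](c2ncco2)[C@H:9](c2ccccc2)[O:1]1`

C4-C5 and C9-O1 break in this step, while C4-C7, C6-C9 and O1-C5 each rise to a double bond and C7-C6 drops to a single bond. These are the six bonds of one ring. The reactant is `O=[C:5]1[CH2:4][CH:7]=[C:6](c2ncco2)[C@H:9](c2ccccc2)[O:1]1`, a cyclic ester whose six-membered ring holds five carbon atoms and one oxygen atom.

Going round the ring, C5 is the carbonyl carbon: it bears the exocyclic oxygen and is bonded to the ring oxygen O1 and to the methylene carbon C4. C4 is bonded to C7, which carries one hydrogen and is joined by the drawn double bond to C6. C6 bears an oxazole ring, attached through the carbon that lies between the nitrogen and the oxygen of that ring. C9 closes the circuit between C6 and O1; it carries one hydrogen and a phenyl group, and it is the one stereocentre of the reactant as drawn.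

Two molecules result. One is carbon dioxide, `O=[C:5]=[O:1]`, which consists of C5, O1 and the carbonyl oxygen. The other is the diene `c1ccc(/[CH:9]=[C:6](/c2ncco2)[CH:7]=[CH2:4])cc1`, which holds the four ring atoms C4, C7, C6 and C9. C4 is now its unsubstituted methylene end, and C7 still carries its one hydrogen. The oxazole ring stays on C6, an inner carbon of the diene, and the phenyl group stays on C9, the substituted end. As drawn, the phenyl and oxazole groups stand on opposite sides of the double bond between C6 and C9, and the stereocentre at C9 has given way to this stereogenic double bond. No hydrogen atom changes its carbon, and no bond within the oxazole or phenyl ring is among those that change.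

A card of this reaction's class is counted over 53 reactions that we have computed ourselves, each with a path that joins its two ends; each is, as drawn, a retro-hetero-Diels-Alder loss of carbon dioxide from a 3,6-dihydro-2-pyranone to a diene; all of them are computed here along the path that forms the new stereogenic double bond in the (E) form, and start from a 3,6-dihydro-2-pyranone with groups at position 6 and on the double bond. The level is ωB97M-V/def2-TZVP//B3LYP-D3(BJ)/def2-SVP in the gas phase, the energies are electronic, and a barrier counts from the minimum at the reactant end of the path. Eight of ten barriers of the card lie between 36.3 kcal/mol and 50.2 kcal/mol; the median is 40.6 kcal/mol. How far such an estimate carries, the members show: left out in turn and given the median of the others, they are missed by 4.9 kcal/mol on the mean; for 21% of them the estimate lies within two kcal/mol. Left out in its turn, this reaction is given 40.5 kcal/mol. Its calculated barrier is 45.8 kcal/mol. Against the card's middle eight tenths this barrier lies inside the span. The estimate is 5.3 kcal/mol too low; this miss is about as large as the card's mean error, 4.9 kcal/mol. At the saddle point, for C4-C5 eight of ten of the card's reactions have 1.69 Å to 1.81 Å, the card estimates 1.74 Å, and the calculation gives 1.80 Å; for C9-O1 eight of ten of the card's reactions have 2.20 Å to 2.26 Å, the card estimates 2.24 Å, and the calculation gives 2.22 Å. Judged by how far the bond changes have come, the transition state is central.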